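In this case the forecaster could see the two structures and the bonds that change, and it saw no number of the calculation. The reaction as drawn is `[H]/[N:9]=[CH:5]/[C:2]1(N)[CH2:6][C:4]1(C)O>>C/[C:4](O)=[CH:6]\[C:2](N)=[CH:5]/[NH2:9]`. On the left stands a three-membered ring of C2, C4 and C6. C2 bears an amino group and the imine carbon C5, C4 bears a methyl group and a hydroxyl group, and C6 carries H6. On the right the ring is gone, and an open chain runs from C4 through C6, C2 and C5 to N9, which now holds the former H6. Read from the drawings, C4-C2 breaks, C6-H6 breaks and N9-H6 forms. C4-C6 rises to a double bond, C2-C5 rises to a double bond and N9-C5 drops to a single bond. The reacting atoms form a ring of six atoms at the transition state.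

The forecaster pictured a single cyclic event in which the ring opened at C4-C2 as H6 moved from C6 to N9. The forecaster reasoned that the amino group on C2 and the hydroxyl group on C4 would loosen the breaking bond from both sides. It argued that a hydrogen transfer between carbon and nitrogen should be intrinsically costly. The forecaster thought that the donor groups and a strong release of energy would pull the barrier down. The forecaster concluded that a step with that driving force should pass through a central transition state. It expected the hydrogen transfer there to be not yet far advanced. The forecaster expected C6-H6 to be modestly stretched and N9-H6 to be still somewhat long.

Three questions arise from the drawing: how long the changing bonds are at the saddle point, how far each has come, and how high the saddle point stands. The calculated saddle point has a single imaginary frequency of 679i cm-1. C6-H6 makes up 77% of the stretching of the three forming and breaking bonds in the imaginary mode, and N9-H6 makes up 22% of the stretching of the three forming and breaking bonds in the imaginary mode. For the ring bond, C4-C2 makes up 1% of the stretching of the three forming and breaking bonds in the imaginary mode.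

The bond that H6 leaves comes up for inspection with C6-H6 at 1.09 Å at the reactant end of the path and C6-H6 at 1.73 Å at the transition state. The forecast of 1.30 Å for C6-H6 was 0.43 Å too short. The bond that H6 enters shows N9-H6 at 1.02 Å at the product end of the path and N9-H6 at 1.13 Å at the transition state. The forecast of 1.40 Å for N9-H6 was 0.27 Å too long. The ring bond stands with C4-C2 at 1.54 Å at the reactant end of the path and C4-C2 at 1.70 Å at the transition state.

Bond orders carry the same question beyond the lengths. By bond order is meant the Wiberg bond order in the IAO basis, by charge the IAO charge, at B3LYP-D3(BJ)/def2-SVP. The three forming and breaking bonds stand with a bond order of 0.64 for N9-H6 at the transition state, a bond order of 0.26 for C6-H6 and a bond order of 0.62 for C4-C2. The three bonds that only change their order complete the set with a bond order of 1.14 for C4-C6, a bond order of 1.26 for C2-C5 and a bond order of 1.51 for N9-C5. N9-H6 has covered 70% of the way to its product bond order, and C6-H6 has covered 73% of the way to its product bond order. C4-C2 has covered 30% of the way to its product bond order. On average the three forming and breaking bonds stand at 57% of their change in bond order. The blind forecast that the transition state would be central holds: the transition state is central. As for the sequence, along the path C6-H6 and N9-H6 change together, and along the path C6-H6 changes before C4-C2. The path runs in one stage.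

The charges of the atoms involved can be set beside those of the reactant end. The moving hydrogen has H6 with a charge of 0.15 e at the reactant end of the path and H6 with a charge of 0.25 e at the transition state. The carbon it leaves has C6 with a charge of -0.31 e at the reactant end of the path and C6 with a charge of -0.49 e at the transition state. The nitrogen that takes it up has N9 with a charge of -0.45 e at the reactant end of the path and N9 with a charge of -0.41 e at the transition state. The two ends of the breaking ring bond appear with C4 with a charge of 0.23 e at the reactant end of the path and C4 with a charge of 0.28 e at the transition state, then with C2 with a charge of 0.09 e at the reactant end of the path and C2 with a charge of 0.02 e at the transition state.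

The question left open is how high the saddle point stands. For the energies, barriers are counted from the minimum at the reactant end of the path; unless something else is named they are given in electronic energy, in the gas phase, at ωB97M-V/def2-TZVP//B3LYP-D3(BJ)/def2-SVP. On the geometries optimised at B3LYP-D3(BJ)/def2-SVP, the saddle point's and those of the minima on both sides, the barrier in electronic energy above the minimum at the reactant end of the path in the gas phase comes to 44.8 kcal/mol at B3LYP-D3(BJ)/def2-SVP, 48.3 kcal/mol at M06-2X/def2-TZVP and 48.3 kcal/mol at ωB97M-V/def2-TZVP. The blind forecast of 27.0 kcal/mol for the barrier in electronic energy above the minimum at the reactant end of the path at ωB97M-V/def2-TZVP//B3LYP-D3(BJ)/def2-SVP in the gas phase was 21.3 kcal/mol too low.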